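As drawn, the reactant `C[n:6]1[nH:2][cH:5][c:4]1C` is a four-membered ring made of N6, N2, C5 and C4. N6 carries a methyl group, N2 a hydrogen, C5 a hydrogen and C4 a second methyl group. The two nitrogen atoms are direct neighbours in the ring, and so are the two carbon atoms. The product `[H]/[N:2]=[CH:5]\[C:4](C)=[N:6]\C` is an open chain with the same atoms and the same substituents: N2 is drawn with a double bond to C5, N6 with a double bond to C4, and the two nitrogen atoms are no longer bonded to each other. One bond breaks, N6-N2, and no bond forms. The other three ring bonds remain in place in both drawings, and what the calculation says of them comes below as bond orders.

The forecaster reasoned that a small ring holding a double bond should be eager to open. It argued that a single bond between two nitrogen atoms should be weak because the neighbouring lone pairs repel each other. Both points were expected to bring the barrier below that of the all-carbon counterpart. The two methyl groups were thought to matter little. The forecaster also expected a strong release of energy, since the product would be conjugated and open, and it inferred that the breaking bond should be stretched only moderately at the saddle point.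

The energies are electronic energies at B3LYP-D3/TZVP in the gas phase, each side as the set optimised it: the energies and the saddle point come from the RGD1 data set, which assigned the saddle point to this reaction with a trained classifier and reports no path followed from it at a DFT level. Ours are the bond orders (Wiberg, IAO basis) and the IAO charges, at B3LYP-D3(BJ)/def2-SVP on the set's geometries. The set lists the step the other way round, so the barrier at the set's level is counted from the set's energies of the saddle point and of the side told here as the reactant.

The question to put to the saddle point is where the breaking bond stands. The optimised structure has N6-N2 at 1.93 Å at the transition state. On this distance, the forecast of 1.95 Å for N6-N2 was 0.02 Å too long, which counts as a hit. In terms of bond order, N6-N2 stands at 38% of its change in bond order, and the saddle point is early. The remaining three bonds of the ring of four reacting atoms can be read beside it: the calculation finds C4-N6 with a bond order of 1.31 at the transition state, C4-C5 with a bond order of 1.48 and C5-N2 with a bond order of 1.37.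

How high is the climb to this structure? The data set's energies yield a barrier above the reactant that comes to 23.1 kcal/mol. The blind forecast of 24.0 kcal/mol for the barrier was 0.9 kcal/mol too high, which counts as a hit. Comparing the two sides gives a reaction energy that comes to -38.6 kcal/mol. For the way back, closing the ring again faces a 61.6 kcal/mol reverse barrier above the product.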